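Let us put the two amines on the board beside the alkene `[CH2:2]=[CH:5]C`. In `C=C[CH2:1][NH2:3]` a vinyl group sits on C1, and in `CC(C)(O)[CH2:1][NH2:3]` a 2-hydroxypropan-2-yl group sits on that same C1. Everything else in the two pairs is identical. We read the reacting atoms off the drawing: C1 gives up H1 to C5, and N3 gives up H3 to C2. C5-H1 and C2-H3 form, H1-C1 and H3-N3 break, C1-N3 rises to a double bond and C5-C2 drops to a single bond. The reacting atoms form a ring of six atoms at the transition state. The group we change stands directly on an atom that loses a bond to hydrogen.

The forecaster expected the vinyl group to conjugate with the forming carbon-nitrogen double bond at the transition state. It reasoned that the allylic position would weaken the H1-C1 bond from the outset. The 2-hydroxypropan-2-yl group should offer no conjugation, and the forecaster reasoned that the pull of its oxygen would slightly disfavour the transition state. The forecaster concluded that the vinyl member would have the lower barrier and that conjugation would set the size of the gap.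

Unless something else is named, an energy here is an electronic energy at ωB97M-V/def2-TZVP on geometries from B3LYP-D3(BJ)/def2-SVP in the gas phase, and a barrier is counted from the complex of the two partners. We begin with the direction of the pair. The blind forecast that the vinyl member would have the lower barrier holds: the barrier in electronic energy above the complex of the two partners at ωB97M-V/def2-TZVP//B3LYP-D3(BJ)/def2-SVP in the gas phase for the vinyl member, 43.9 kcal/mol, is lower than that for the 2-hydroxypropan-2-yl member, 45.1 kcal/mol. Next the size of the gap: the blind forecast of 4.0 kcal/mol for the gap by which the vinyl member would lie below the other, both barriers taken in electronic energy above the complex of the two partners at ωB97M-V/def2-TZVP//B3LYP-D3(BJ)/def2-SVP in the gas phase, came out 2.8 kcal/mol too large. In the calculation itself, the barrier in electronic energy above the complex of the two partners at ωB97M-V/def2-TZVP//B3LYP-D3(BJ)/def2-SVP in the gas phase of the 2-hydroxypropan-2-yl member lies 1.2 kcal/mol above that of the vinyl member.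

We now walk through the two transition states bond by bond. For what comes, charges are IAO charges and bond orders are Wiberg bond orders in the IAO basis, at B3LYP-D3(BJ)/def2-SVP. Where on the path do they stand? The transition state is central in both members.

We start at the atom carrying the group, with the bond that leaves it. H1-C1 at the transition state of the vinyl member, 1.45 Å, is longer than C1-H1 at the transition state of the 2-hydroxypropan-2-yl member, 1.37 Å. The hydrogen it releases lands on C5, and here C5-H1 at the transition state of the vinyl member, 1.30 Å, is shorter than that bond at the transition state of the 2-hydroxypropan-2-yl member, 1.35 Å. We then cross the ring to the nitrogen end. N3-H3 at the transition state of the 2-hydroxypropan-2-yl member, 1.26 Å, is longer than H3-N3 at the transition state of the vinyl member, 1.16 Å. Its hydrogen lands on C2, where C2-H3 at the transition state of the vinyl member, 1.55 Å, is longer than that bond at the transition state of the 2-hydroxypropan-2-yl member, 1.42 Å.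

Now each member on its own, beginning with the vinyl member. C5-H1 is further along than C2-H3 at the transition state of the vinyl member, and at the transition state of the vinyl member, C2-H3 is less advanced than H1-C1. At the transition state of the vinyl member, H3-N3 and C2-H3 are about equally far along. Turning to the 2-hydroxypropan-2-yl member, C2-H3 at the transition state of the 2-hydroxypropan-2-yl member, 1.42 Å, is longer than C5-H1, 1.35 Å, and C1-H1 at the transition state of the 2-hydroxypropan-2-yl member, 1.37 Å, is shorter than C2-H3, 1.42 Å.

Charges come next. On C5, the carbon that takes up H1, we find -0.16 e on C5 at the transition state of the vinyl member and -0.14 e on C5 at the transition state of the 2-hydroxypropan-2-yl member. The two members are about the same in the charge on H1, the charge on C1, the charge on N3, the charge on H3 and the charge on C2, all at the transition state.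

Then the far end of the path, where the imine and propane have formed. The reaction energy in electronic energy between the minima at the two ends of the path at ωB97M-V/def2-TZVP//B3LYP-D3(BJ)/def2-SVP in the gas phase for the 2-hydroxypropan-2-yl member, -7.1 kcal/mol, is higher than that for the vinyl member, -11.3 kcal/mol.

And the C2-H3 distance at the transition state, how does it go with the barrier?

In this pair the lower barrier in electronic energy above the complex of the two partners at ωB97M-V/def2-TZVP//B3LYP-D3(BJ)/def2-SVP in the gas phase goes with the longer C2-H3 distance at the transition state.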